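The question: what barrier does the step `Fc1cc(F)cc([C@H:2]2[CH:7]=[CH:9][S:1]2)c1>>Fc1cc(F)cc(/[CH:2]=[CH:7]/[CH:9]=[S:1])c1` have, and where does that barrier stand among the steps of its class? C2 is the saturated ring carbon and a stereocentre as drawn: it bears one hydrogen and a phenyl ring with a fluorine at each of its two meta positions, and it is bonded to S1 and C7. C7 and C9 each bear one hydrogen and share the double bond of the ring. S1 carries no substituent and links C9 to C2, giving a four-membered ring of S1, C2, C7 and C9. The step drawn here, read from left to right, is a four-electron ring opening of a 2H-thiete. The S1-C2 bond breaks. The S1-C9 bond rises to a double bond, the C7-C2 bond rises to a double bond, and the C9-C7 bond drops to a single bond. The product is an open chain: S1 is now a terminal sulfur with C9 as its only neighbour, and C2, no longer a stereocentre, bears the fluorinated phenyl ring and one hydrogen on a double bond drawn as E. The geometries come from B3LYP-D3(BJ)/def2-SVP; the barriers, electronic energies in the gas phase, count from the reactant at its lowest located minimum. Between B3LYP-D3(BJ)/def2-SVP and ωB97M-V/def2-TZVP this step's barrier moves by +7.7 kcal/mol: from 15.7 kcal/mol to 23.4 kcal/mol. Of its class 106 steps are computed alike: for them that move has a median of +6.3 kcal/mol, and eight of ten lie between +5.5 kcal/mol and +7.8 kcal/mol: this step lies inside that span. For a next step computed alike expect the barrier at ωB97M-V/def2-TZVP within 1.5 kcal/mol of its barrier at B3LYP-D3(BJ)/def2-SVP plus the class's median: in eight of ten cases or more a counted step stayed within the allowance. The bare distance between this step's two barriers is 7.7 kcal/mol; the median puts the sum at 22.0 kcal/mol, a distance of 1.4 kcal/mol: within the allowance. The 106 steps counted include this step.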